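`CC/[C:7](C)=[S+:8]/[O-:2].FC(F)(F)[C:4]#[C:1]C(F)(F)F`

Question: four reactants differ in one group on C7 and all add to the same alkyne, so how high is the barrier for each member, and which other quantity changes from member to member along with it?

The ring of atoms in which the bonds change has five members at the transition state: C7, S8 and O2 from one molecule, C1 and C4 from the other. The ethyl member serves as the example: `CC/[C:7](C)=[S+:8]/[O-:2].FC(F)(F)[C:4]#[C:1]C(F)(F)F>>CC[C@@:7]1(C)[S:8][O:2][C:1](C(F)(F)F)=[C:4]1C(F)(F)F`. Two bonds form, C7-C4 and O2-C1, and these two new bonds close the ring. C7-S8 drops to a single bond. C4-C1, a triple bond in the alkyne, is a double bond in the product. In the reactant, S8 carries a formal plus charge and O2 a formal minus charge. The product is drawn with neither charge, and S8 sits in the ring between C7 and O2.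

The alkyne `FC(F)(F)[C:4]#[C:1]C(F)(F)F` is common to the whole series. It has one trifluoromethyl group on C4 and one on C1, and both groups stay in place through the reaction. Its two ends carry identical groups.

The other reactant is where the members differ. C7 bears a methyl group in all four, and the second group on C7 varies: ethyl in `CC/[C:7](C)=[S+:8]/[O-:2]`, cyclopropyl in `C/[C:7](=[S+:8]\[O-:2])C1CC1`, methoxymethyl in `COC/[C:7](C)=[S+:8]/[O-:2]` and cyanomethyl in `C/[C:7](CC#N)=[S+:8]\[O-:2]`. This group stands directly on a reacting atom. C7 has three neighbours in the reactant and takes up C4 as its fourth neighbour in the product. The varied group is therefore two bonds from S8 and one bond from the new C7-C4 link, and it is three bonds from O2.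

Two groupings can be read off the drawings. By the atom that joins C7, the ethyl, methoxymethyl and cyanomethyl groups belong together, each attached through a methylene carbon. That methylene carries a methyl group, a methoxy group or a cyano group in turn. The cyclopropyl group stands apart in this grouping, attached through a carbon of a three-membered ring. By the elements in the group, ethyl and cyclopropyl hold carbon and hydrogen alone, while methoxymethyl holds an oxygen two bonds from C7 and cyanomethyl a nitrogen three bonds from C7. The atoms that take up the new bonds and the size of the ring are common to all four members.

How high, then, is the climb to this ring in each member? What follows is electronic energy at ωB97M-V/def2-TZVP on geometries from B3LYP-D3(BJ)/def2-SVP in the gas phase wherever nothing else is named, with each barrier counted from the separated molecules. Among the groups made of carbon and hydrogen alone, the barrier in electronic energy above the separated molecules at ωB97M-V/def2-TZVP//B3LYP-D3(BJ)/def2-SVP in the gas phase for the ethyl member, 14.4 kcal/mol, and that for the cyclopropyl member, 13.8 kcal/mol, are about the same. For the two groups that hold oxygen or nitrogen, the barrier in electronic energy above the separated molecules at ωB97M-V/def2-TZVP//B3LYP-D3(BJ)/def2-SVP in the gas phase for the methoxymethyl member, 15.0 kcal/mol, is lower than that for the cyanomethyl member, 16.9 kcal/mol. The four members span a range of 3.1 kcal/mol between the lowest and the highest value of the barrier in electronic energy above the separated molecules at ωB97M-V/def2-TZVP//B3LYP-D3(BJ)/def2-SVP in the gas phase in the series. Beside that spread stands a range of 3.4 kcal/mol between the lowest and the highest value of the barrier in electronic energy above the separated molecules at B3LYP-D3(BJ)/def2-SVP in the gas phase in the series.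

Which quantity changes along with these barriers? The reaction energy is the natural one to ask about next. Every member turns a charged reactant and an alkyne into the neutral ring, and the varied group stays on C7 throughout. For the overall step, in rising order of the reaction energy in electronic energy between the separate, relaxed molecules of the two sides at ωB97M-V/def2-TZVP//B3LYP-D3(BJ)/def2-SVP in the gas phase: the methoxymethyl member, -57.3 kcal/mol; the ethyl member, -55.9 kcal/mol, and the cyanomethyl member, -55.6 kcal/mol, and the cyclopropyl member, -55.6 kcal/mol, about the same.

The next quantity is a length. C7 and C4 are the pair of atoms next to the varied group, and the distance between them at the saddle point can be read for each member. In rising order of the length of C7-C4 at the transition state: the cyanomethyl member, 2.40 Å; the ethyl member, 2.45 Å; the methoxymethyl member, 2.49 Å, and the cyclopropyl member, 2.52 Å, about the same.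

The other new bond, O2-C1, closes the ring on the other side of S8. What distance does it have in each member? The calculation has O2-C1 measuring 1.96 Å at the transition state of the ethyl member and O2-C1 measuring 1.93 Å at the transition state of the cyclopropyl member. The optimised structures of the remaining pair have O2-C1 measuring 1.95 Å at the transition state of the methoxymethyl member and O2-C1 measuring 1.98 Å at the transition state of the cyanomethyl member.

Lengths leave open how far the bonding itself has come, and that is a question for bond orders. The bond orders are of Wiberg's kind, in the IAO basis, at B3LYP-D3(BJ)/def2-SVP. Where does the saddle point lie on the way from the separated molecules to the ring? The transition state is early in all four members. The share of the change reached by the new bonds can be given for each member. On average the two forming bonds stand at 28% of their change in bond order at the transition state of the ethyl member, and on average the two forming bonds stand at 27% of their change in bond order at the transition state of the cyclopropyl member. Likewise, on average the two forming bonds stand at 28% of their change in bond order at the transition state of the methoxymethyl member, and on average the two forming bonds stand at 29% of their change in bond order at the transition state of the cyanomethyl member.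

How evenly do the two new bonds change in each member? One number per member answers this. The calculation has a synchronicity of 0.84 at the transition state of the ethyl member and a synchronicity of 0.76 at the transition state of the cyclopropyl member. For the pair with oxygen or nitrogen in the group, the computed structures carry a synchronicity of 0.81 at the transition state of the methoxymethyl member and a synchronicity of 0.91 at the transition state of the cyanomethyl member.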